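What can be trusted before any number arrives? Only the drawing. The reactant `[H]/[N:4]=[C:3](\C)[CH:1]=[C:9]=C(C)C` is a chain of four reacting atoms. N4 carries a hydrogen and is double-bonded to C3. C3 bears a methyl group and is joined to C1, which carries one hydrogen. C1 is double-bonded to C9, and C9 is double-bonded onward to a carbon with two methyl groups. In the product `CC(C)=[C:9]1[NH:4][C:3](C)=[CH:1]1` the ends of the chain have met, so a ring of four atoms exists where there was none.

Which bonds have to change for that? N4-C9 forms. C3-N4 drops to a single bond. C3-C1 rises to a double bond. C1-C9 drops to a single bond. The double bond from C9 to the carbon with two methyl groups is drawn the same on both sides.

What would someone say who had only these drawings? The forecaster reasoned that the angles at C1 and C3 must close sharply for so small a ring. It thought that this cost would be paid while the new bond was still weak, so the transition state should look like the ring. The forecaster argued that the product should gain little over the reactant, which it thought would again push the transition state toward the product side. The forecaster pictured N4 and C9 turning in the same sense as the bond forms, and it expected twisting and bonding to go in a single sweep with no intermediate. For the height, the forecaster thought that the second double bond at C9 should help, but it expected the twisting and the small ring to keep the cost up.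

To test any of this, conventions must be fixed. On the energies: what follows is electronic energy at B3LYP-D3(BJ)/def2-SVP in the gas phase wherever nothing else is named, with each barrier counted from the minimum at the reactant end of the path. On the bonding measures: bond orders are Wiberg bond orders in the IAO basis and charges are IAO charges.

Where do the two chain ends stand near the start of the stretch, and what has already been paid there? The calculation gives this answer: at 6% of the stretch of the path in which the bonds change the electronic energy at B3LYP-D3(BJ)/def2-SVP in the gas phase is 23.2 kcal/mol above the minimum at the reactant end of the path, with N4-C9 at 2.33 Å (bond order 0.14).

How high is the top? The calculation puts it at a 34.1 kcal/mol barrier in electronic energy above the minimum at the reactant end of the path at B3LYP-D3(BJ)/def2-SVP in the gas phase. A second functional on the same geometries gives a 35.9 kcal/mol barrier in electronic energy above the minimum at the reactant end of the path at ωB97M-V/def2-TZVP//B3LYP-D3(BJ)/def2-SVP in the gas phase. On the height: the blind forecast of 34.0 kcal/mol for the barrier in electronic energy above the minimum at the reactant end of the path at B3LYP-D3(BJ)/def2-SVP in the gas phase came out 0.1 kcal/mol too low, which counts as a hit.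

Where along the stretch does that top lie? According to the calculation, the transition state lies at 44% of the stretch of the path in which the bonds change. How far has the new bond come by then? For comparison, N4-C9 reaches half of its change at 46% of that stretch. On the position: the blind forecast that the transition state would be late does not hold: judged by how far the bond changes have come, the transition state is central.

What remains to be seen past the top is the N4-C9 contact on the product side. There, at 74% of the stretch of the path in which the bonds change the electronic energy at B3LYP-D3(BJ)/def2-SVP in the gas phase is 24.8 kcal/mol above the minimum at the reactant end of the path, with N4-C9 at 1.74 Å (bond order 0.83).

One question is left, whether the four changes come in a single sweep or in parts. On the shape of the path: the blind forecast that the path would run in one stage holds: along the path the bonds change in one stage.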